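Which bonds change in this step, and how high is its barrier?

Begin with what the drawing shows, `N[C:1](=O)/[C:9](=[CH:6]/OO)[NH2:3]>>N[C:1](=O)[CH:6](OO)[C-:9]=[NH2+:3]`: C9 carries an amino group, whose nitrogen is N3, and a carboxamide group, whose carbon is C1, while C6 carries a hydroperoxy group and one hydrogen.

In this step, as in every member of its class, a carbon-carbon bond forms, a carbon-carbon bond breaks, a carbon-nitrogen single bond becomes a double bond and a carbon-carbon double bond becomes a single bond; the members are steps that start from one molecule, all from a public data set and recomputed here. Membership goes by the changing bonds and by which of them share an atom, not by what else the molecule bears; the largest member has 10 non-hydrogen atoms.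

The reacting atoms number four: C1, C6, C9 and N3. The reactant, `N[C:1](=O)/[C:9]([NH2:3])=[CH:6]/OO`, is an open-chain molecule whose one carbon-carbon double bond joins C9 to C6. C1 is the carbonyl carbon, bonded to its oxygen, to the amide nitrogen and to C9. C1-C9 breaks, and C1-C6 forms in the same step. At the saddle point, C1, C6 and C9 form a three-membered ring, and N3 lies outside it. C9-C6 drops to a single bond, and C9-N3 rises to a double bond. In the product, `N[C:1](=O)[CH:6]([C-:9]=[NH2+:3])OO`, C6 bears C1, the hydroperoxy group, its hydrogen and C9. C9 now has C6 and N3 as its two neighbours and bears a formal negative charge, and N3 bears two hydrogens and a formal positive charge.

Measured from the minimum at the reactant end of the path, the two barriers share one level, B3LYP-D3(BJ)/def2-SVP in the gas phase, which also gave geometries and harmonic frequencies; in this class one molecule passes through the saddle point. The zero-point energy is the vibrational energy left at absolute zero; the saddle point's share less the starting point's is added to the electronic barrier. This step's barrier is 57.0 kcal/mol in electronic energy and 55.9 kcal/mol with zero-point energy: a correction of -1.1 kcal/mol. The class is counted over 110 steps: their median correction is -2.0 kcal/mol, and four in five of them fall between -2.6 kcal/mol and -1.6 kcal/mol; the step told here lies over that range. With 2.0 kcal/mol taken off, the electronic barrier met the barrier with zero-point energy within 0.6 kcal/mol in at least four of five counted steps; the same serves for a further step of the class. For this step the median correction gives 55.0 kcal/mol, the computed barrier 55.9 kcal/mol: a gap of 0.9 kcal/mol, outside the margin.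

How often such an estimate holds was counted on some computed cases of the class; for further cases it may hold less often.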